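I start with what is drawn: `C[C:7]([O:1][C@H:9](c1ccco1)[CH:2]=[CH2:8])=[CH2:4]`. O1 links two pieces. On one side sits C7, which carries a methyl group and a double bond to the methylene end C4. On the other side sits C9, which carries a furyl ring and a vinyl group, C2 with its methylene end C8. I count from C4 through C7, O1, C9 and C2 to C8. That is six atoms in a chain, and the ends can meet.

I commit to the bond changes. C4-C8 forms. O1-C9 breaks. C7-O1 rises to a double bond, and so does C9-C2. C4-C7 drops to a single bond, as does C2-C8. That leaves `C[C:7](=[O:1])[CH2:4][CH2:8]/[CH:2]=[CH:9]/c1ccco1`, a methyl ketone whose alkene stands next to the furan. At the transition state the reacting atoms form a ring of six atoms, a chair.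

How high, and how far down? The forecaster reasoned that the methyl group on C7 should steady partial positive character there and make the product a ketone. It reasoned that the furyl group on C9 could support positive charge at the carbon leaving oxygen. The product would also gain conjugation between the ring and the alkene. From an unsubstituted allyl vinyl ether as reference, the forecaster expected both groups to bring the barrier down and to make the reaction release more energy.

Now I need a convention: unless something else is named, an energy here is an electronic energy at ωB97M-V/def2-TZVP on geometries from B3LYP-D3(BJ)/def2-SVP in the gas phase, and a barrier is counted from the reactant at its lowest located minimum. The calculation gives a barrier of 28.6 kcal/mol in electronic energy above the reactant at its lowest located minimum at ωB97M-V/def2-TZVP//B3LYP-D3(BJ)/def2-SVP in the gas phase. On the height: the blind forecast of 25.0 kcal/mol for the barrier in electronic energy above the reactant at its lowest located minimum at ωB97M-V/def2-TZVP//B3LYP-D3(BJ)/def2-SVP in the gas phase lies 3.6 kcal/mol under the calculated value. For the two sides I find a reaction energy in electronic energy between the separate, relaxed molecules of the two sides at ωB97M-V/def2-TZVP//B3LYP-D3(BJ)/def2-SVP in the gas phase that comes to -25.0 kcal/mol. The blind forecast of -22.0 kcal/mol for the reaction energy in electronic energy between the separate, relaxed molecules of the two sides at ωB97M-V/def2-TZVP//B3LYP-D3(BJ)/def2-SVP in the gas phase lies 3.0 kcal/mol over the calculated value.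

That is one reading of the barrier, and I go on through the kinds of energy. Zero-point energy is the vibrational energy that a molecule keeps even in its lowest vibrational state. With it added I get a barrier of 27.1 kcal/mol in electronic energy with zero-point energy above the reactant at its lowest located minimum at ωB97M-V/def2-TZVP//B3LYP-D3(BJ)/def2-SVP in the gas phase. Next is the enthalpy: going from electronic energy to enthalpy at B3LYP-D3(BJ)/def2-SVP in the gas phase lowers the barrier, counted from the reactant at its lowest located minimum, by 1.7 kcal/mol. Then the harmonic free energy, where the saddle point stands at a barrier of 27.7 kcal/mol in free energy (harmonic, 1 atm) above the reactant at its lowest located minimum at ωB97M-V/def2-TZVP//B3LYP-D3(BJ)/def2-SVP in the gas phase. I change the treatment of the low modes and arrive at a barrier of 27.4 kcal/mol in free energy (low modes after Grimme, 1 atm) above the reactant at its lowest located minimum at ωB97M-V/def2-TZVP//B3LYP-D3(BJ)/def2-SVP in the gas phase. The standard state is my final switch, and it leaves a barrier of 27.4 kcal/mol in free energy (low modes after Grimme, 1 M) above the reactant at its lowest located minimum at ωB97M-V/def2-TZVP//B3LYP-D3(BJ)/def2-SVP in the gas phase.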